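Take the bonds that change in `C=CC[N+:4](=[CH2:5])[O-:1].C1C[CH:7]=[CH:3]O1>>C=CC[N:4]1[CH2:5][C@H:7]2CCO[C@H:3]2[O:1]1`: C5-C7 and O1-C3 form. In the same step C5-N4 drops to a single bond, and C7-C3 drops to a single bond. The new bonds close a ring of five atoms, running through O1, N4, C5, C7 and C3. The step drawn here, read from left to right, is a 1,3-dipolar cycloaddition of a nitrone to an alkene.

So how high is the barrier of this step? And when you say "the barrier", which number do you mean? One saddle point can be quoted as several numbers, all of them correct, so let us settle the convention now: energies are given in electronic energy at ωB97M-V/def2-TZVP//B3LYP-D3(BJ)/def2-SVP in the gas phase and a barrier is counted from the separated molecules, unless something else is named. The saddle point here is exo, and the calculation places it at an 11.1 kcal/mol barrier above the separated molecules, in electronic energy at ωB97M-V/def2-TZVP//B3LYP-D3(BJ)/def2-SVP in the gas phase.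

Now walk away from the bare electronic energy, one kind of energy at a time. Zero-point energy is the vibrational energy that a molecule retains in its lowest vibrational state. With that term included, you reach a 12.6 kcal/mol barrier above the separated molecules, in electronic energy with zero-point energy at ωB97M-V/def2-TZVP//B3LYP-D3(BJ)/def2-SVP in the gas phase.

What about enthalpy? Here the saddle point stands at an 11.9 kcal/mol barrier above the separated molecules, in enthalpy at ωB97M-V/def2-TZVP//B3LYP-D3(BJ)/def2-SVP in the gas phase. For comparison, at B3LYP-D3(BJ)/def2-SVP in the gas phase, enthalpy in place of electronic energy moves the barrier, counted from the separated molecules, by 0.8 kcal/mol: the two values count as about the same.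

And free energy? Now you meet a 25.5 kcal/mol barrier above the separated molecules, in free energy (harmonic, 1 atm) at ωB97M-V/def2-TZVP//B3LYP-D3(BJ)/def2-SVP in the gas phase. Set that beside the bare electronic energy: at B3LYP-D3(BJ)/def2-SVP in the gas phase, free energy (harmonic, 1 atm) in place of electronic energy raises the barrier, counted from the separated molecules, by 14.4 kcal/mol.

How do you treat the low modes? Take them after Grimme and you read a 25.9 kcal/mol barrier above the separated molecules, in free energy (low modes after Grimme, 1 atm) at ωB97M-V/def2-TZVP//B3LYP-D3(BJ)/def2-SVP in the gas phase.

What about the standard state? Change it and the harmonic treatment shows a 23.6 kcal/mol barrier above the separated molecules, in free energy (harmonic, 1 M) at ωB97M-V/def2-TZVP//B3LYP-D3(BJ)/def2-SVP in the gas phase. Keep that standard state, return to Grimme's low modes, and you have a 24.0 kcal/mol barrier above the separated molecules, in free energy (low modes after Grimme, 1 M) at ωB97M-V/def2-TZVP//B3LYP-D3(BJ)/def2-SVP in the gas phase.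

Where does the step lead? The path has a -28.9 kcal/mol reaction energy between the minima at the two ends of the path, in electronic energy at B3LYP-D3(BJ)/def2-SVP in the gas phase. The step has a -36.1 kcal/mol reaction energy between the minima at the two ends of the path, in electronic energy at ωB97M-V/def2-TZVP//B3LYP-D3(BJ)/def2-SVP in the gas phase.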